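`N#CC[C@@H:2]1[CH2:8][C:1](c2ccccc2)=[N:3]1`

Phenyl sits directly on C1 and a cyanomethyl group sits on C2. C2 also carries one hydrogen, C8 is a bare methylene with two hydrogens, and N3 carries no group at all. The reactant, `N#CC[C@@H:2]1[CH2:8][C:1](c2ccccc2)=[N:3]1`, is a cyclic imine. Its ring has four members, three carbons and one nitrogen, and it holds one double bond, between carbon and nitrogen. Going round the ring: C1 is double-bonded to N3, N3 is singly bonded to C2, C2 to C8, and C8 back to C1. The cyano group stands outside the ring, with a methylene between it and C2. C2 is the one stereocentre drawn in the reactant.

With the labels in place, `N#CC[C@@H:2]1[CH2:8][C:1](c2ccccc2)=[N:3]1>>N#CC/[CH:2]=[N:3]\[C:1](c1ccccc1)=[CH2:8]` is the whole change. C8-C2 breaks, and the ring opens there. No new bond joins two atoms that were apart. In the same step, C8-C1 rises to a double bond, N3-C2 rises to a double bond, and C1-N3 drops to a single bond.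

The product, `[CH2:8]=[C:1](/[N:3]=[CH:2]\CC#N)c1ccccc1`, is open-chain. Its backbone runs C8, C1, N3, C2, with a double bond at each end of that row and a single bond in the middle. C8 ends up as a terminal methylene and keeps both hydrogens. The phenyl group stays on C1, which now carries that methylene. The cyanomethyl group stays on C2, which keeps its hydrogen and is now the imine carbon. C2 has stopped being a stereocentre, and the product is drawn with the cyanomethyl group and C1 on the same side of the double bond at C2. The cyano group is untouched.

A card of this reaction's class is counted over 35 reactions that we have computed ourselves, each with a path that joins its two ends; each is, as drawn, a four-electron ring opening of a 1-azetine; all of them are computed here along the path that forms the new stereogenic double bond in the (Z) form, start from a 2-methoxy-1-azetine with a group at position 4, a 2-phenyl-1-azetine with a group at position 4, a 4-methyl-1-azetine with a group at position 2 or a 1-azetine with a group at position 3, and have 11 to 15 non-hydrogen atoms in all. A barrier counts from the minimum at the reactant end of the path; all energies are electronic, at ωB97M-V/def2-TZVP//B3LYP-D3(BJ)/def2-SVP in the gas phase. The card's barriers have a median of 41.9 kcal/mol; eight of ten lie between 37.4 kcal/mol and 43.8 kcal/mol. As an estimate for a member left out, the median of the others has a mean absolute error of 1.8 kcal/mol; for 69% of the members it lies within two kcal/mol. For this reaction the estimate, the median of the other members, is 41.8 kcal/mol. The calculation gives a barrier of 43.2 kcal/mol. That lies inside the span of the card's middle eight tenths. The estimate missed by 1.4 kcal/mol, too low; that is about as large as the card's mean error of 1.8 kcal/mol. At the saddle point, C8-C2 measures 2.15 Å to 2.23 Å in eight of ten of the card's reactions, 2.16 Å by the card's estimate and 2.16 Å in the calculation. The saddle point is central, judged by how far the bond changes have come.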